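At the reactant end of the path stands `C[C:4]1([C-:5]=[NH2+:9])C(=O)C=[CH:1]1`, a four-membered ring in which C4 carries a methyl group, the ring carbonyl carbon, the alkene carbon C1 and, outside the ring, the carbon C5. As drawn, C5 bears a formal negative charge and is doubly bonded to N9, which bears the formal positive charge. The product `C[C:4]1=[C:5]([NH2:9])[CH:1]=CC1=O` is a five-membered ring: C5 has entered the ring between C4 and C1, and N9 is now a neutral amino group on it.

Comparison of the two drawings fixes the bookkeeping. C5-C1 forms. C4-C1 breaks. C5-N9 drops to a single bond, and C5-C4 rises to a double bond. The three carbons C1, C4 and C5 are the corners of the triangle in which the migration of C1 takes place, so the reacting atoms make a ring of three at the transition state.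

The drawings leave several matters open. How high is the barrier? Where along the bond changes does the transition state lie? Do C5-C1 and C4-C1 change together, or one after the other? These are taken up in turn while the path is followed from reactant to product.

Two conventions are needed beforehand. On the energies, what follows is electronic energy at B3LYP-D3(BJ)/def2-SVP in the gas phase wherever nothing else is named, with each barrier counted from the minimum at the reactant end of the path. On the bonding, the bond orders are of Wiberg's kind, in the IAO basis.

The point to examine at the top of the profile is the triangle itself, with both the new and the old bond to C1 in view. The calculation places the summit as follows: 42% into the stretch of the path in which the bonds change, the electronic energy at B3LYP-D3(BJ)/def2-SVP in the gas phase stands at 21.4 kcal/mol above the minimum at the reactant end of the path; C5-C1 is 1.80 Å long (bond order 0.56), C4-C1 is 1.64 Å long (0.72). For the height of this summit the calculation gives a 21.4 kcal/mol barrier in electronic energy above the minimum at the reactant end of the path at B3LYP-D3(BJ)/def2-SVP in the gas phase. A single-point evaluation on the same geometries gives a 25.0 kcal/mol barrier in electronic energy above the minimum at the reactant end of the path at ωB97M-V/def2-TZVP//B3LYP-D3(BJ)/def2-SVP in the gas phase.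

The question of sequence concerns the two bonds to C1 over the whole of the path and is treated separately from any single geometry. According to the calculation, along the path C5-C1 changes before C4-C1.

What remains is the product side, where the interest lies in the contact between C4 and C1 and in the energy relative to the starting minimum. Close to the end of the bond changes the calculation finds this situation: 98% into the stretch of the path in which the bonds change, the electronic energy at B3LYP-D3(BJ)/def2-SVP in the gas phase stands at -1.0 kcal/mol above the minimum at the reactant end of the path; C5-C1 is 1.49 Å long (bond order 1.07), C4-C1 is 2.01 Å long (0.18).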